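The forecaster thought at once that this step would hand the oxygen atom of an alcohol over to a carbon-carbon double bond. The structures say what has to change. The reactants are `C[C:1](C)=[CH:3]N` and `C[CH2:9][OH:7]`, and the products are `C[CH3:9]` and `C[C:1]1(C)[O:7][CH:3]1N`. In the alcohol O7 is bonded to C9 and to H7. In the products C9 and H7 are bonded to each other in the hydrocarbon, and O7 sits in a three-membered ring with the two carbons that shared the double bond. C1 carries the two methyl groups and C3 carries the amino group. So C9-O7 breaks, O7-H7 breaks, C9-H7 forms, O7-C1 forms and O7-C3 forms.

On the barrier, the forecaster reasoned that an alcohol oxygen has nothing electrophilic about it and no good leaving group attached. It reasoned further that H7 would have to shift from O7 to C9 within a tight three-atom arrangement while the bond between C9 and O7 stretches. The forecaster judged rearrangements of that kind to be very costly. The forecaster thought the amino group would push electron density toward C1 and could steady positive charge at C3, and it expected that help to be slight. The climb was therefore expected to be very steep.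

On the geometry, the forecaster pictured H7 sitting between O7 and C9, and it expected the new bond from C9 to H7 to be partly made. The contact between O7 and C3 was expected to remain long, because the forecaster thought that closing the ring at the amino-bearing carbon would come after the main event. On the look of the transition state, the forecaster argued that the hydrocarbon fragment would be largely made while ring closure would be incomplete. It judged the step to cost energy overall, and it concluded that the transition state would be central.

The RGD1 data set reports no path followed from this saddle point at a DFT level; it assigned the saddle point to this reaction with a trained classifier. The saddle point and the energies are the set's: electronic energies at B3LYP-D3/TZVP in the gas phase, each side as the set optimised it, each molecule on its own. Ours, at B3LYP-D3(BJ)/def2-SVP on the set's geometries, are the bond orders (Wiberg, IAO basis) and the IAO charges.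

The hydrogen shift comes first in this reading. The optimised saddle point has C9-H7 at 1.42 Å at the transition state. The forecast of 1.40 Å for C9-H7 was 0.02 Å too short, which counts as a hit. The bond that H7 gives up appears as O7-H7 at 1.07 Å, and the carbon-oxygen bond of the alcohol as C9-O7 at 2.16 Å.

Next the two contacts from oxygen to the alkene carbons. On the dimethyl side the geometry shows O7-C1 at 2.03 Å. On the amino side it shows O7-C3 at 2.26 Å. As for that second distance, the forecast of 2.30 Å for O7-C3 was 0.04 Å too long, which counts as a hit. Side by side, O7-C1 at the transition state, 2.03 Å, is shorter than O7-C3, 2.26 Å.

The bond orders put the same five bonds on a common scale. For the two bonds of the alcohol, the bond order of C9-O7 at the transition state, 0.41, is smaller than that of O7-H7, 0.61. For the two ring bonds, the bond order of O7-C1 at the transition state, 0.31, is larger than that of O7-C3, 0.16. The former double bond is found as C1-C3 with a bond order of 1.43 at the transition state.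

How far has each bond come? In shares of the whole change, C9-O7 stands at 58% of its change in bond order, and C9-H7 stands at 30% of its change in bond order. By this measure the hydrocarbon fragment falls short of the forecaster's guess that it would be largely made. On the oxygen side, O7-H7 stands at 30% of its change in bond order, and O7-C1 stands at 34% of its change in bond order. For the amino-bearing carbon, O7-C3 stands at 18% of its change in bond order. At the transition state, C9-H7, O7-C1 and O7-H7 are about equally far along. Against the new bond to hydrogen, at the transition state, C9-O7 is further along than C9-H7. Over all five, the several forming and breaking bonds have made 34% of their change in bond order on average at the transition state. The spread among them is expressed by a synchronicity of 0.82 at the transition state. That brings up the position of the saddle point: the blind forecast that the transition state would be central does not hold: the saddle point is early.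

Now the energies. Between the two sides the calculation finds a 4.8 kcal/mol reaction energy. For the back reaction there is a 73.7 kcal/mol reverse barrier above the separate products. In the forward direction the saddle point stands at a barrier above the separate reactants that comes to 78.5 kcal/mol. The blind forecast of 90.0 kcal/mol for the barrier was 11.5 kcal/mol too high.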